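`CC(C)(C)[C:2]1=[CH:3][CH2:6][CH2:7]1>>CC(C)(C)[C:2]([CH:3]=[CH2:6])=[CH2:7]`

`FC(F)(F)[C:2]1=[CH:3][CH2:6][CH2:7]1>>FC(F)(F)[C:2]([CH:3]=[CH2:6])=[CH2:7]`

Each of the two reactions drawn here, read from left to right, is an electrocyclic ring opening of a cyclobutene.

The single change between the two structures is the group on C2: the tert-butyl member carries a tert-butyl group there, the trifluoromethyl member a trifluoromethyl group. Each reactant is a cyclobutene, a ring of four carbon atoms with one double bond. In both members that double bond joins C2 to C3, C3 is bonded to the methylene carbon C6, C6 to the methylene carbon C7, and C7 to C2. The bond changes are the same in both reactions: C6-C7 breaks and the ring opens, C3-C2 drops to a single bond, C6-C3 rises to a double bond and C2-C7 rises to a double bond. The varied group sits on an atom of two of these changing bonds, next to C7, one end of the bond that breaks. Each product is an open-chain conjugated diene with methylene ends at C6 and C7.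

Both members' barriers are counted from the reactant at its lowest located minimum; no structure is optimised anew in the solvent model: the geometries are the gas-phase ones; gaps of 1.0 kcal/mol or less are left uncalled; electronic energy and the level B3LYP-D3(BJ)/def2-SVP apply to every barrier here. The tert-butyl member comes to a barrier of 36.9 kcal/mol in the gas phase, the trifluoromethyl member to one of 35.7 kcal/mol, a gap of 1.2 kcal/mol with the trifluoromethyl member as the lower. For the tert-butyl member the barrier in a conductor-like polarizable continuum model of acetonitrile is 36.7 kcal/mol, for the trifluoromethyl member it is 35.4 kcal/mol: the trifluoromethyl member has the lower barrier, by 1.3 kcal/mol. Between the gas phase and the conductor-like model of acetonitrile the two barriers move by -0.2 kcal/mol (the tert-butyl member) and -0.3 kcal/mol (the trifluoromethyl member): the gap (the trifluoromethyl member's barrier less the tert-butyl member's) goes from -1.2 kcal/mol to -1.3 kcal/mol and so moves by 0.1 kcal/mol. Over 177 counted pairs, made of 120 reactions of this class, the same change of medium moves a barrier by 0.2 kcal/mol in the median and a pair's gap by 0.2 kcal/mol, sizes without sign; eight of ten gaps move by 0.4 kcal/mol or less; counted over the 110 pairs whose gap is called in the gas phase: the same order in the conductor-like model of acetonitrile in 108, the other order in none, too close to call in 2; this pair is one of those counted. Should a further pair of this class come up, the gap in the conductor-like model of acetonitrile is usually found within 0.4 kcal/mol of the gap in the gas phase; the barriers themselves move no further in this class: 0.2 kcal/mol in the median against 0.2 kcal/mol; how true the continuum model is lies outside these numbers. Here the gap moves by 0.1 kcal/mol, which is within the allowance of 0.4 kcal/mol; the pair's order holds: the trifluoromethyl member has the lower barrier in the gas phase and in the conductor-like model of acetonitrile.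

How often such an estimate holds was counted on some computed cases of the class; for further cases it may hold less often.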